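`C[SiH:5](C)[O:8]/[C:7](C(F)(F)F)=[CH:3]\[C:1](C(F)F)=[O:2]>>C[SiH:5](C)[O:2]/[C:1](C(F)F)=[CH:3]\[C:7](C(F)(F)F)=[O:8]`

`C[SiH:5](C)[O:8]/[C:7](C(F)(F)F)=[CH:3]\[C:1](c1ccoc1)=[O:2]>>C[SiH:5](C)[O:2]/[C:1](c1ccoc1)=[CH:3]\[C:7](C(F)(F)F)=[O:8]`

Each of the two reactions drawn here, read from left to right, is a 1,5-shift of a silyl group between the two oxygens of a silyl enol ether of a 1,3-dicarbonyl compound.

Both reactions share the same five-atom chain, O8, C7, C3, C1, O2, and the same dimethylsilyl group, in which Si5 carries two methyl groups and one hydrogen. In each starting molecule Si5 sits on O8. C7 carries O8 and a trifluoromethyl group and is double-bonded to C3, a carbon with one hydrogen. C3 is joined to C1, a ketone carbon with O2 as its carbonyl oxygen. In both reactions the O2-Si5 bond forms and the O8-Si5 bond breaks. In the same step, C1-C3 and C7-O8 each rise to a double bond, while O2-C1 and C3-C7 each drop to a single bond. The one change between the two reactions is the group on C1. In the difluoromethyl member it is a carbon with two fluorines and one hydrogen; in the 3-furyl member it is a five-membered ring with one oxygen atom, bonded to C1 through a ring carbon. This group sits next to O2, the atom that gains the bond to silicon. Each product is again a silyl enol ether, now with the silyl group at the end that bears the changed group and a trifluoromethyl ketone at the opposite end.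

One set of geometries, from the gas phase, serves both media; the numbers compared are electronic energies at B3LYP-D3(BJ)/def2-SVP; no lower barrier is named where the two lie within 1.0 kcal/mol; both members' barriers are counted from the reactant at its lowest located minimum.

The difluoromethyl member's barrier stands at 11.0 kcal/mol and the 3-furyl member's at 8.4 kcal/mol in the gas phase: the two lie 2.6 kcal/mol apart, and the 3-furyl member has the lower barrier.

The barriers in a conductor-like polarizable continuum model of toluene are 10.9 kcal/mol for the difluoromethyl member and 8.2 kcal/mol for the 3-furyl member; between the two lies a gap of 2.7 kcal/mol, the 3-furyl member being the lower.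

Set against the gas phase, the conductor-like model of toluene moves the difluoromethyl member's barrier by -0.1 kcal/mol and the 3-furyl member's by -0.2 kcal/mol; the gap, the 3-furyl member's barrier less the difluoromethyl member's, goes from -2.6 kcal/mol to -2.7 kcal/mol: a move of 0.1 kcal/mol.

Taking the counted pairs of the class together, 42 pairs of 51 reactions, a barrier's move has a median size of 0.5 kcal/mol, a gap's move one of 0.1 kcal/mol, and eight of ten gaps move by no more than 0.4 kcal/mol; the order that is called in the gas phase, in 16 pairs, stands in the conductor-like model of toluene in 14, is turned round in none and is too close to call in 2; the count holds this pair too.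

When a further pair of the class is taken up, what the gap is in the gas phase serves as the estimate in the conductor-like model of toluene, and 0.4 kcal/mol is what eight of ten keep within; a single barrier is another matter: its median move, 0.5 kcal/mol, is at least twice the gap's, 0.1 kcal/mol; the 0.4 kcal/mol comes from the spread of the gaps' moves and holds nothing of the error of the continuum model.

This pair's own move of the gap, 0.1 kcal/mol, lies within the 0.4 kcal/mol of eight in ten; and the order stands: the lower barrier is the 3-furyl member's in the gas phase and in the conductor-like model of toluene.

How often such an estimate holds was counted on some computed cases of the class; for further cases it may hold less often.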